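`COc1cccc([C@@:7]2(C)[CH2:6][C:9](=O)[N:4]2C)c1`

The bonds to keep straight are C6-C9 and C7-N4, the two that have to break in the reaction as drawn: `COc1cccc([C@@:7]2(C)[CH2:6][C:9](=O)[N:4]2C)c1>>COc1cccc([C:7](C)=[CH2:6])c1.C[N:4]=[C:9]=O`. Reading the left side: N4, C7, C6 and C9 make up a four-membered ring. C7 carries a methyl group and the benzene ring with its methoxy group, C6 is the ring's methylene, C9 is the carbonyl carbon, and N4 bears the other methyl group. Cutting C6-C9 and C7-N4 opens the ring into two molecules. On the right, C6-C7 rises to a double bond in the alkene, and N4-C9 rises to a double bond in the isocyanate. The step drawn here, read from left to right, is a [2+2] cycloreversion of a beta-lactam to an alkene and an isocyanate.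

The saddle point of this step and the minima on both sides were optimised at B3LYP-D3(BJ)/def2-SVP. The other two levels, B3LYP-D3(BJ)/def2-TZVP and PBE0-D3(BJ)/def2-TZVP, are single points on those same geometries. The level is B3LYP-D3(BJ)/def2-SVP in the gas phase, the energies are given in electronic energy and a barrier is counted from the reactant at its lowest located minimum, unless something else is named. Open questions for later me: what does going to each of the other two levels do to the barrier? What barrier stands at each of the three levels? And what reaction energy goes with each one?

Shifts get noted ahead of the barriers themselves. Start with the level that differs from the geometry's own level in its basis set alone: in electronic energy in the gas phase, the change from B3LYP-D3(BJ)/def2-SVP to B3LYP-D3(BJ)/def2-TZVP//B3LYP-D3(BJ)/def2-SVP lowers the barrier, counted from the reactant at its lowest located minimum, by 4.3 kcal/mol. Next, the level that differs in both functional and basis set: in electronic energy in the gas phase, the change from B3LYP-D3(BJ)/def2-SVP to PBE0-D3(BJ)/def2-TZVP//B3LYP-D3(BJ)/def2-SVP raises the barrier, counted from the reactant at its lowest located minimum, by 2.2 kcal/mol.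

Now the heights themselves, starting from the geometry's own level and keeping the same order: the barrier in electronic energy above the reactant at its lowest located minimum in the gas phase, always with the saddle point and the minima on both sides as optimised at B3LYP-D3(BJ)/def2-SVP, comes to 46.2 kcal/mol at B3LYP-D3(BJ)/def2-SVP, 41.9 kcal/mol at B3LYP-D3(BJ)/def2-TZVP and 48.4 kcal/mol at PBE0-D3(BJ)/def2-TZVP.

Now the other end of the path, with the alkene and the isocyanate apart from each other. For this pair, the calculation comes to an 18.8 kcal/mol reaction energy in electronic energy between the separate, relaxed molecules of the two sides at B3LYP-D3(BJ)/def2-SVP in the gas phase. Next comes an 11.9 kcal/mol reaction energy in electronic energy between the separate, relaxed molecules of the two sides at B3LYP-D3(BJ)/def2-TZVP//B3LYP-D3(BJ)/def2-SVP in the gas phase. The third level brings a 21.8 kcal/mol reaction energy in electronic energy between the separate, relaxed molecules of the two sides at PBE0-D3(BJ)/def2-TZVP//B3LYP-D3(BJ)/def2-SVP in the gas phase.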